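`CS[C:6]([O:3][CH2:4][CH:2]=[CH2:8])=[CH2:7]`

Two bonds carry this rearrangement: C7-C8 forms between the two terminal methylene carbons, and O3-C4 breaks at the allylic position. The remaining changes can be read off the drawn structures. C6-O3 rises to a double bond and becomes the carbonyl group of the product, and C4-C2 rises to a double bond as well. C7-C6 drops to a single bond, and C2-C8 drops to a single bond. The reactant `CS[C:6]([O:3][CH2:4][CH:2]=[CH2:8])=[CH2:7]` holds an allyl group on O3 and a methylthio group on C6; the product `CS[C:6](=[O:3])[CH2:7][CH2:8][CH:2]=[CH2:4]` keeps the methylthio group on C6, which now bears the carbonyl oxygen. At the saddle point the reacting atoms form a ring of six atoms in a chair shape. That saddle point and the minima on both sides were optimised at B3LYP-D3(BJ)/def2-SVP in the gas phase, and every other level discussed below is a single point on those geometries.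

Two questions are open for this case. How high is the barrier at each of the levels applied? By how much does each of them differ from the value at the geometry's own level? The convention comes before any value: unless something else is named, an energy here is an electronic energy at B3LYP-D3(BJ)/def2-SVP in the gas phase, and a barrier is counted from the reactant at its lowest located minimum.

As for the height of the saddle point, on the geometries optimised at B3LYP-D3(BJ)/def2-SVP, the saddle point's and those of the minima on both sides, the barrier in electronic energy above the reactant at its lowest located minimum in the gas phase comes to 19.5 kcal/mol at B3LYP-D3(BJ)/def2-SVP, 19.2 kcal/mol at B3LYP-D3(BJ)/def2-TZVP, 25.1 kcal/mol at M06-2X/6-311+G(d,p), 25.1 kcal/mol at M06-2X/6-31G(d) and 26.3 kcal/mol at M06-2X/def2-TZVP.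

The reaction energies belong in a paragraph of their own. At the geometry's own level the rearrangement comes with a -31.4 kcal/mol reaction energy in electronic energy between the separate, relaxed molecules of the two sides at B3LYP-D3(BJ)/def2-SVP in the gas phase. The second level of the series yields a -30.5 kcal/mol reaction energy in electronic energy between the separate, relaxed molecules of the two sides at B3LYP-D3(BJ)/def2-TZVP//B3LYP-D3(BJ)/def2-SVP in the gas phase. The calculation then finds a -29.0 kcal/mol reaction energy in electronic energy between the separate, relaxed molecules of the two sides at M06-2X/6-311+G(d,p)//B3LYP-D3(BJ)/def2-SVP in the gas phase. Next stands a -29.1 kcal/mol reaction energy in electronic energy between the separate, relaxed molecules of the two sides at M06-2X/6-31G(d)//B3LYP-D3(BJ)/def2-SVP in the gas phase. The series closes with a -27.5 kcal/mol reaction energy in electronic energy between the separate, relaxed molecules of the two sides at M06-2X/def2-TZVP//B3LYP-D3(BJ)/def2-SVP in the gas phase.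

What remains is the shift of the barrier against the geometry's own level, taken in the same order of levels. To begin, going from B3LYP-D3(BJ)/def2-SVP to B3LYP-D3(BJ)/def2-TZVP//B3LYP-D3(BJ)/def2-SVP, in electronic energy in the gas phase, moves the barrier, counted from the reactant at its lowest located minimum, by 0.4 kcal/mol, which counts as about the same. Next, going from B3LYP-D3(BJ)/def2-SVP to M06-2X/6-311+G(d,p)//B3LYP-D3(BJ)/def2-SVP, in electronic energy in the gas phase, raises the barrier, counted from the reactant at its lowest located minimum, by 5.5 kcal/mol. In turn, going from B3LYP-D3(BJ)/def2-SVP to M06-2X/6-31G(d)//B3LYP-D3(BJ)/def2-SVP, in electronic energy in the gas phase, raises the barrier, counted from the reactant at its lowest located minimum, by 5.5 kcal/mol. Finally, going from B3LYP-D3(BJ)/def2-SVP to M06-2X/def2-TZVP//B3LYP-D3(BJ)/def2-SVP, in electronic energy in the gas phase, raises the barrier, counted from the reactant at its lowest located minimum, by 6.8 kcal/mol.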